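Let us begin with what sits on the reacting atoms in `CC[S:2][Si:4]C.C[SiH3:6]>>CC[S:2][Si@@H:4](C)[SiH2:6]C`. Si4 carries a methyl group and S2, and S2 carries an ethyl group. Si6 carries a methyl group and three hydrogens, and we label one of them H6. On the right of the arrow, Si4 holds S2, the methyl group, Si6 and the former H6, while Si6 keeps its methyl group and two hydrogens. As drawn, Si4-Si6 forms, Si4-H6 forms, and Si6-H6 breaks.

The step drawn here, read from left to right, is an insertion of a silylene into the Si-H bond of a hydrosilane. The silylene in this step bears a group bonded through sulfur on its silicon.

From these structures alone, the forecaster reasoned that a lone pair on S2 would feed the empty orbital of Si4. That donation should temper Si4 as an electrophile and lift the barrier somewhat. The forecaster judged a single sulfur donor a moderate one, so the lift should stay limited. The forecaster pictured Si4 swinging in toward Si6 with H6 bridging. Si4-Si6 should then change before Si6-H6, and H6 would finish its transfer to Si4 only past the saddle point. The forecaster concluded that the transition state would be early. It expected a path in two stages, with Si4 closing on Si6 and H6 then leaving Si6.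

Now we walk the path in the calculation. For the energies, the level is B3LYP-D3(BJ)/def2-SVP in the gas phase and the energies are given in electronic energy, unless something else is named; a barrier is counted from the complex of the two partners. Bond orders are Wiberg bond orders in the IAO basis and charges are IAO charges.

Our eyes go to Si4, Si6 and H6. 25% into the stretch of the path in which the bonds change, the electronic energy at B3LYP-D3(BJ)/def2-SVP in the gas phase stands at 3.6 kcal/mol above the complex of the two partners; Si4-Si6 is 3.03 Å long (bond order 0.14), Si4-H6 is 2.08 Å long (0.16), Si6-H6 is 1.51 Å long (0.79).

Where does the transition state lie? The transition state comes at 75% of the stretch of the path in which the bonds change. The blind forecast that the transition state would be early does not hold: judged by how far the bond changes have come at the transition state, 60% on average (under 40% early, over 60% late), the transition state is central; the per cent of the stretch says where it lies on the way, which is another measure. At the transition state we turn to H6, and Si4-H6 and Si6-H6 are about equally far along at the transition state.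

How high is the barrier? The calculation gives a 10.5 kcal/mol barrier in electronic energy above the complex of the two partners at ωB97M-V/def2-TZVP//B3LYP-D3(BJ)/def2-SVP in the gas phase. Beside it stands a 12.4 kcal/mol barrier in electronic energy above the complex of the two partners at B3LYP-D3(BJ)/def2-SVP in the gas phase. The blind forecast of 7.0 kcal/mol for the barrier in electronic energy above the complex of the two partners at B3LYP-D3(BJ)/def2-SVP in the gas phase came out 5.4 kcal/mol too low.

Do the bonds change together or one after the other? The blind forecast that Si4-Si6 would change before Si6-H6 along the path stays open: the calculation does not settle it. As for the shape of the path, the forecast that the path would run in two stages does not hold: along the path the bonds change in one stage.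

Next we look again at Si4-Si6, Si4-H6 and Si6-H6. 98% into the stretch of the path in which the bonds change, the electronic energy at B3LYP-D3(BJ)/def2-SVP in the gas phase stands at 2.9 kcal/mol above the complex of the two partners; Si4-Si6 is 2.34 Å long (bond order 0.89), Si4-H6 is 1.54 Å long (0.88), Si6-H6 is 2.32 Å long (0.06). The point at 98% of that stretch is not the path's end: its energy stands 36.1 kcal/mol above the minimum at the product end of the path. The step has a reaction energy of -33.2 kcal/mol in electronic energy between the minima at the two ends of the path at B3LYP-D3(BJ)/def2-SVP in the gas phase.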